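What the forecaster could see: the structures, which bonds change, the level, the medium and what was asked. What it could not see: any number from the calculation. The step as drawn, for my own reference: `CC[N+:7](=[CH2:2])[O-:5].O=[N+]([O-])/[CH:8]=[CH:9]/C(F)(F)F>>CC[N:7]1[CH2:2][C@H:8]([N+](=O)[O-])[C@@H:9](C(F)(F)F)[O:5]1`. As drawn, from left to right, this step is a 1,3-dipolar cycloaddition of a nitrone to an alkene. Partner A is `[CH2:2]=[N+:7]([O-:5])CC`, which bears C2, O5 and N7, and partner B is `O=[N+]([O-])/[CH:8]=[CH:9]/C(F)(F)F`, which bears C8 and C9.

Reading the drawing first. N7 carries the ethyl group and a formal positive charge, O5 carries a formal negative charge, and C2 is a methylene end. The nitro group stands on C8 and the trifluoromethyl group on C9. C2 must bond to C8 and O5 to C9, so two bonds form and a five-membered ring closes through N7, C2, C8, C9 and O5. C2-N7 and C8-C9 each drop to a single bond in the same step. N7 and O5 stay bonded to each other in the ring, and C8 and C9 come out as stereocentres, each with its group and one hydrogen.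

Now the forecast. The forecaster reasoned that the nitro group and the trifluoromethyl group would make the alkene of partner B very electron-poor. It expected the filled orbital of partner A to donate into the empty orbital of partner B, and it judged that a fairly low barrier should come of this. The forecaster reasoned that the nitro group would make C9 the more electrophilic site and favour O5-C9. It mistook C2 for the more nucleophilic end, which in a nitrone is the oxygen, and so reasoned that C2 would normally lead. On that premise, it expected these two tendencies to pull in opposite directions. It expected the two forming bonds to come out close in length, with O5-C9 slightly shorter than C2-C8. The forecaster reasoned that a low barrier and a strongly exothermic ring closure would go with enough bond formation to call the transition state central.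

On to the calculation. Unless something else is named, an energy here is an enthalpy at ωB97M-V/def2-TZVP on geometries from B3LYP-D3(BJ)/def2-SVP in the gas phase and a barrier is counted from the separated molecules. Start with the profile. The path has a single stage. Across the whole step there is a reaction energy of -36.0 kcal/mol at ωB97M-V/def2-TZVP//B3LYP-D3(BJ)/def2-SVP in the gas phase, in enthalpy, between the separate, relaxed molecules of the two sides. The calculation puts the climb to the saddle point at a barrier of 8.3 kcal/mol at ωB97M-V/def2-TZVP//B3LYP-D3(BJ)/def2-SVP in the gas phase, in enthalpy, above the complex of the two partners. From the other starting point comes a barrier of 1.1 kcal/mol at ωB97M-V/def2-TZVP//B3LYP-D3(BJ)/def2-SVP in the gas phase, in enthalpy, above the separated molecules. The blind forecast of 9.5 kcal/mol for the barrier in enthalpy above the separated molecules at ωB97M-V/def2-TZVP//B3LYP-D3(BJ)/def2-SVP in the gas phase lies 8.4 kcal/mol over the calculated value.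

Next, the geometry of the saddle point. The optimised structure has a C2-C8 distance of 2.18 Å at the transition state. The forecast of 2.24 Å for C2-C8 is 0.06 Å longer than the calculated value and counts as a hit. The other forming bond comes in at an O5-C9 distance of 1.94 Å. The forecast of 2.14 Å for O5-C9 is 0.20 Å longer than the calculated value. For scale, the path ends with a C2-C8 distance of 1.54 Å at the product end of the path and an O5-C9 distance of 1.43 Å.

Last question: the look of the transition state. By bond order is meant the Wiberg bond order in the IAO basis, by charge the IAO charge, at B3LYP-D3(BJ)/def2-SVP. The new bonds show a bond order of 0.37 for C2-C8 at the transition state and a bond order of 0.45 for O5-C9. The bonds already present in the partners stand at a bond order of 1.41 for C2-N7, a bond order of 1.38 for C8-C9 and a bond order of 1.19 for N7-O5. Along the path O5-C9 and C2-C8 change together, with a synchronicity of 0.91 at the transition state. C2-C8 has made 35% of its change in bond order at the transition state, and O5-C9 has made 43% of its change in bond order. The two forming bonds have made 39% of their change in bond order on average. The blind forecast that the transition state would be central does not hold: the transition state is early.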